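Start with what you can read off the drawing: `C[N+:2](=[CH2:9])[CH2-:5].C[C:4]#[C:7]C(F)F>>C[N:2]1[CH2:9][C:4](C)=[C:7](C(F)F)[CH2:5]1`. On the alkyne, C4 carries a methyl group and C7 a difluoromethyl group. On the other partner, N2 carries a methyl group and links two carbon ends, C5 and C9. Which bonds must form? C9-C4 and C5-C7, both in the same step. The product has a ring of five atoms. In the hydrogen member, C9 carries only hydrogen. Now make one change: in `[CH2-:5]/[N+:2](C)=[CH:9]/C(C)=O` an acetyl group replaces one hydrogen on C9. Where does that group sit? Directly on an atom that gains a new bond.

What would you have said from these structures alone? The forecaster reasoned that the hydrogen member would bring a very reactive partner with a high-lying filled orbital. It reasoned that the acetyl group on C9 would pull negative charge away and lower that orbital. The forecaster argued that forming C9-C4 would then cost conjugation energy at the transition state. It expected the acetyl group beside the methyl on C4 to add a further penalty. The forecaster concluded that the hydrogen member would have the lower barrier, by a gap that it estimated.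

Unless the sentence names something else, read every energy as electronic energy at ωB97M-V/def2-TZVP on geometries from B3LYP-D3(BJ)/def2-SVP in the gas phase and every barrier as measured from the complex of the two partners. On the order of the two barriers: the blind forecast that the hydrogen member would have the lower barrier holds: the barrier in electronic energy above the complex of the two partners at ωB97M-V/def2-TZVP//B3LYP-D3(BJ)/def2-SVP in the gas phase for the acetyl member, 9.4 kcal/mol, is higher than that for the hydrogen member, 3.1 kcal/mol. The blind forecast of 5.0 kcal/mol for the gap by which the hydrogen member would lie below the other, both barriers taken in electronic energy above the complex of the two partners at ωB97M-V/def2-TZVP//B3LYP-D3(BJ)/def2-SVP in the gas phase, came out 1.3 kcal/mol too small, which counts as a hit. Stated from one member to the other, the barrier in electronic energy above the complex of the two partners at ωB97M-V/def2-TZVP//B3LYP-D3(BJ)/def2-SVP in the gas phase of the acetyl member lies 6.3 kcal/mol above that of the hydrogen member. Look once more at the same pair: the hydrogen member has a 2.6 kcal/mol barrier in electronic energy above the complex of the two partners at B3LYP-D3(BJ)/def2-SVP in the gas phase for the hydrogen member. The acetyl member has a 9.0 kcal/mol barrier in electronic energy above the complex of the two partners at B3LYP-D3(BJ)/def2-SVP in the gas phase for the acetyl member.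

Now to the two transition states, with one convention in hand: the bond orders are of Wiberg's kind, in the IAO basis and the charges are IAO charges, at B3LYP-D3(BJ)/def2-SVP. The group stands on C9. The bond to ask about next is C9-C4, with C5-C7 as its partner. How far have they come in the hydrogen member? C9-C4 and C5-C7 are about equally far along at the transition state of the hydrogen member. Set both members side by side, and the mean share of their change in bond order that the two forming bonds have made at the transition state of the acetyl member, 23%, is larger than that at the transition state of the hydrogen member, 16%. How evenly do the two bonds change? The synchronicity at the transition state of the acetyl member, 0.87, is smaller than that at the transition state of the hydrogen member, 0.96. Where do the transition states sit on the path? The transition state is early in both members. And where does the step end? The reaction energy in electronic energy between the minima at the two ends of the path at ωB97M-V/def2-TZVP//B3LYP-D3(BJ)/def2-SVP in the gas phase for the hydrogen member, -83.2 kcal/mol, is lower than that for the acetyl member, -63.7 kcal/mol.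

Turn now to the atoms. On the alkyne carbons, the two members are about the same in the charge on C4 and the charge on C7, all at the transition state. Next comes C9, the atom with the group: the charge on C9 at the transition state of the acetyl member, -0.19 e, is more positive than that at the transition state of the hydrogen member, -0.32 e. Then C5, the carbon at the other end: the charge on C5 at the transition state of the acetyl member, -0.20 e, is more positive than that at the transition state of the hydrogen member, -0.31 e. Does the barrier go along with the charge on C5 in this pair?

In this pair the lower barrier in electronic energy above the complex of the two partners at ωB97M-V/def2-TZVP//B3LYP-D3(BJ)/def2-SVP in the gas phase goes with the more negative charge on C5 at the transition state.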